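`Cc1ccc(-c2[nH]c3c[cH:1][c:6]([NH:5][C:4](=[O:3])[C:7](F)(F)[F:8])cc3c(=O)c2-c2ccc(C)cc2)cc1`

Start with C4-N5, the amide link that hangs off this quinolone: `Cc1ccc(-c2[nH]c3c[cH:1][c:6]([NH:5][C:4](=[O:3])[C:7](F)(F)[F:8])cc3c(=O)c2-c2ccc(C)cc2)cc1`. No bond forms or breaks: this is a rotation about the bond from carbon to nitrogen of an N-aryl amide. On the nitrogen side, N5 carries H5 and the aromatic carbon C6, a member of the benzene half of the quinolone, with C1 as one of its ring neighbours. On the carbonyl side, C4 carries O3 and C7, and C7 holds the fluorines, F8 among them, as a trifluoromethyl group. Beyond C6 the fused core continues to the ring nitrogen with its hydrogen and to the ring ketone, and the pyridone half bears a pair of para-tolyl groups on neighbouring carbons. Both tolyl groups lie at the far end of the core, away from the amide. The origin of energies and structures is a neural network potential, OrbMol v2.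

The drawing leaves the shape open, and I want several answers before trusting any sketch of this amide. Which of C6 and H5 faces O3 at each end of the turn? How far round do the torsions go? What happens to the lengths of C4-N5 and C4-O3 on the way up? Does N5 stay flat at the top, or does it fold? Does the aryl ring ride along, and does the trifluoromethyl group? How high is the top, and how far apart do the two ends lie?

Take the sides first. C6 and H5 trade places: C6 is on the side of O3 in the first minimum, H5 in the second minimum. The torsion angle O3-C4-N5-H5 is about 180° in the first minimum, 60° in the transition structure and about 5° in the second minimum. The dihedral angle O3-C4-N5-C6 is about 0° in the first minimum, -67° at the transition state and about 180° in the second minimum. At the transition state C6 and H5 straddle the carbonyl plane and lean toward O3.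

Now the bonds. In the first minimum C4-N5 is 1.35 Å, at the transition state 1.43 Å, in the second minimum 1.35 Å. C4-O3 is 1.21 Å in the first minimum, 1.19 Å at the saddle point and 1.21 Å in the second minimum. At the saddle point the sum of the three bond angles at N5 comes to about 335°; it is 360° in the first minimum and 360° in the second minimum.

Then the neighbours. C6-N5 turns as well on the way: the tilt about C6-N5, counted from flat, reads about 45° at the saddle, against about 0° in the first minimum and about 85° in the second minimum. The group joined through C4-C7 turns as well: at the transition state the dihedral angle N5-C4-C7-F8 comes to -176°; it is about 125° in the first minimum and about -65° in the second minimum. OrbMol v2 stands in for ωB97M-V in def2-TZVPD.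

The energies come last, and they belong to the same walk. The measure is gas-phase electronic energy, from the starting form. The path passes over a saddle point 19.5 kcal/mol above the start. The path started from one initial conformer. The end lies 4.7 kcal/mol above the start. The second minimum pays 14.8 kcal/mol for the reverse step. Just one of the two ways over the top was calculated.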